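Of the three bonds that this step must remake, which has come furthest at the transition state? The step as drawn is `C[C:4](=O)[O:3][N-:1][C:5](=[O:9])[C:2](C)(C)c1ccccc1F>>C[C:4](=O)[O-:3].C[C:2](C)(c1ccccc1F)[N:1]=[C:5]=[O:9]`. As drawn, from left to right, this step is a Lossen rearrangement of an O-acyl hydroxamate anion to an isocyanate and a carboxylate ion.

In the anion, N1 bears the formal negative charge and is bonded to both O3 and C5. O3 carries the acetyl group, whose carbonyl carbon is C4, and C5 is a carbonyl carbon joined to O9. C5 is also joined to C2, a carbon that bears two methyl groups and an aryl ring with fluorine at the ortho position. In the products C2 is bonded to N1, and O3 has left with C4 as the carboxylate ion. So C2-N1 forms, while C2-C5 and N1-O3 break, and C5-N1 rises to a double bond. The drawing leaves open how these changes are spaced along the path.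

Does one saddle point carry all of them? The path has a single stage. The bonds to be broken begin as C2-C5 at 1.56 Å at the reactant end of the path and N1-O3 at 1.45 Å, and the new bond ends as C2-N1 at 1.46 Å at the product end of the path. The saddle point, with a single imaginary frequency of 495i cm-1, has C2-N1 at 2.22 Å and C2-C5 at 1.89 Å and N1-O3 at 2.10 Å at the transition state.

How far has each bond come there? The bond orders are of Wiberg's kind, in the IAO basis and the charges are IAO charges, at B3LYP-D3(BJ)/ma-def2-SVP (with p functions on hydrogen). Of the bonds that break, N1-O3 stands at 68% of its change in bond order at the transition state, and C2-C5 stands at 50% of its change in bond order. For the bond that forms, C2-N1 stands at 24% of its change in bond order. At the transition state, C2-C5 is less advanced than N1-O3, and N1-O3 is further along than C2-N1 at the transition state. Along the path C2-C5 changes before C2-N1, and along the path N1-O3 changes before C2-N1. Between reactant and product, the transition state is central.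

Which atom takes up the negative charge as N1-O3 breaks? For N1 the calculation pairs a charge of -0.41 e on N1 at the reactant end of the path with a charge of -0.31 e on N1 at the transition state. O3 shows a charge of -0.28 e on O3 at the reactant end of the path and a charge of -0.56 e on O3 at the transition state.

How high is the climb to that saddle point, and where does the step end? Energies are given in free energy (harmonic, 1 atm) at ωB97M-V/def2-TZVP//B3LYP-D3(BJ)/ma-def2-SVP (with p functions on hydrogen) in a conductor-like polarizable continuum model of water and a barrier is counted from the minimum at the reactant end of the path, unless something else is named; the geometries were optimised in that medium too. The calculation gives a 27.5 kcal/mol barrier in free energy (harmonic, 1 atm) above the minimum at the reactant end of the path at ωB97M-V/def2-TZVP//B3LYP-D3(BJ)/ma-def2-SVP (with p functions on hydrogen) in a conductor-like polarizable continuum model of water. The step closes with a reaction energy that comes to -36.7 kcal/mol in free energy (harmonic, 1 atm) between the minima at the two ends of the path at ωB97M-V/def2-TZVP//B3LYP-D3(BJ)/ma-def2-SVP (with p functions on hydrogen) in a conductor-like polarizable continuum model of water.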